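First thought on seeing `C[CH2:4][CH:8]=O.[H]/N=[CH:9]/N>>C[CH3:4].[H]/N=[C:9](/N)[CH:8]=O`: an exchange. I read the drawing. C4 is the methylene carbon, bonded to a methyl group and to C8. C8 carries the oxygen. C9 carries H9 and two nitrogens. Four bonds change. C4-C8 breaks. C9-H9 breaks. C4-H9 forms. C8-C9 forms. C4 takes H9 and leaves in a two-carbon molecule. C8 keeps its oxygen and lands on C9. Partner A is `[H]/N=[CH:9]/N`, which bears H9 and C9, and partner B is `C[CH2:4][CH:8]=O`, which bears C4 and C8.

The forecaster pictured a ring of four atoms sharing four electrons. It judged that array to be orbitally unfavorable. The forecaster expected the old bonds to be largely gone before the new ones were well formed. It expected a barrier above those of any ordinary addition or hydrogen shift. The substituents should do little to help. The carbonyl group might make C8 somewhat electrophilic. The forecaster mistakenly thought that the two nitrogens might make C9 electron-rich, though an amidine carbon is electron-poor, and it supposed that H9 could depart as a partly protic hydrogen toward a carbanion-like C4. The forecaster reasoned that this polarization would lower the barrier a little against a purely hydrocarbon version. It expected the ring to stay forbidden, with poor overlap. The forecaster guessed one value for the barrier. The forecaster judged the step to be roughly balanced in energy. It concluded that a balanced, synchronous square should sit central. The forecaster guessed a stretched length for each of the two breaking bonds, C4-C8 and C9-H9.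

That is the forecast. I turn to the calculation and take one question at a time.

The height of the climb comes first. Energies are given in electronic energy at M06-2X/def2-TZVP//B3LYP-D3(BJ)/def2-SVP in the gas phase, unless something else is named, and a barrier is counted from the separated molecules. In the calculation, keeping the structures of the saddle point and of the minima on both sides as B3LYP-D3(BJ)/def2-SVP gave them, the barrier in electronic energy above the separated molecules in the gas phase is 74.4 kcal/mol at B3LYP-D3(BJ)/def2-SVP, 79.3 kcal/mol at ωB97M-V/def2-TZVP and 77.4 kcal/mol at M06-2X/def2-TZVP. The blind forecast of 78.0 kcal/mol for the barrier in electronic energy above the separated molecules at M06-2X/def2-TZVP//B3LYP-D3(BJ)/def2-SVP in the gas phase lies 0.6 kcal/mol over the calculated value and counts as a hit.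

Where does that climb go? The 35.0 kcal/mol of electronic energy to distort partner A, the 42.9 kcal/mol of electronic energy to distort partner B and the electronic interaction energy of -3.5 kcal/mol between them add up to the barrier of 74.4 kcal/mol in electronic energy above the separated molecules at B3LYP-D3(BJ)/def2-SVP in the gas phase. I set the two partners side by side. The electronic distortion energy of partner B at B3LYP-D3(BJ)/def2-SVP in the gas phase, 42.9 kcal/mol, is larger than that of partner A, 35.0 kcal/mol. Now their orbitals. The gap from the HOMO of partner B to the LUMO of partner A at B3LYP-D3(BJ)/def2-SVP, 8.0 eV, is larger than the gap from the HOMO of partner A to the LUMO of partner B at B3LYP-D3(BJ)/def2-SVP, 5.7 eV.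

Next question: the geometry. I begin with C9-H9 measuring 1.11 Å at the reactant end of the path. Next comes C9-H9 measuring 1.48 Å at the transition state. The forecast of 1.45 Å for C9-H9 is 0.03 Å shorter than the calculated value and counts as a hit.

The other bond to break opens with C4-C8 measuring 1.50 Å at the reactant end of the path. Then comes C4-C8 measuring 1.89 Å at the transition state. The forecast of 2.15 Å for C4-C8 is 0.26 Å longer than the calculated value.

I move to the two forming bonds. The optimised structure has C4-H9 measuring 1.48 Å and C8-C9 measuring 1.90 Å. They settle at C4-H9 measuring 1.10 Å at the product end of the path and C8-C9 measuring 1.51 Å.

Bond orders are Wiberg bond orders in the IAO basis and charges are IAO charges, at B3LYP-D3(BJ)/def2-SVP. With that settled, I ask how far each bond has come. C9-H9 stands at 75% of its change in bond order at the transition state, and C4-C8 stands at 50% of its change in bond order. On the new bonds, C8-C9 stands at 45% of its change in bond order, and C4-H9 stands at 22% of its change in bond order. At the transition state, C9-H9 is further along than C4-H9. The path runs in one stage. The four forming and breaking bonds have made 48% of their change in bond order on average at the transition state. Now the look of the whole structure. The blind forecast that the transition state would be central holds: this is a central transition state.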